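The bonds to be made and broken stand in the drawn reaction, `COC(=O)[c:2]1nc[cH:1][n:4][n:9]1.c1cncc([C:5]#[CH:6])c1>>COC(=O)[c:2]1nc[cH:1][c:5](-c2cccnc2)[cH:6]1.[N:4]#[N:9]`: C2-C6 and C1-C5 form, while C2-N9 and N4-C1 break. The ring of `COC(=O)[c:2]1nc[cH:1][n:4][n:9]1` is six-membered, as is the ring that carries the ester group in `COC(=O)[c:2]1[cH:6][c:5](-c2cccnc2)[cH:1]cn1`. N4 and N9 leave as `N#N`, and C5 and C6 of `C#Cc1cccnc1` take their place. As drawn, from left to right, this step is a Diels-Alder reaction of a triazine or pyridazine with an alkyne in which dinitrogen leaves in the same kinetic step. From the saddle point the path followed at this level leads down to the aromatic ring and N2 and passes the bicyclic adduct's geometry without stopping at a minimum.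

How high is the saddle point on this path? How does that height read in another kind of energy, at another level, in another medium? Here, barriers are counted from the separated molecules; unless something else is named they are given in electronic energy, in the gas phase, at ωB97M-V/def2-TZVP//B3LYP-D3(BJ)/def2-SVP. Starting from bare electronic energy, the calculation gives a barrier of 21.3 kcal/mol in electronic energy above the separated molecules at ωB97M-V/def2-TZVP//B3LYP-D3(BJ)/def2-SVP in the gas phase. What becomes of that number as the kind of energy changes? Next in line stands a barrier of 21.7 kcal/mol in electronic energy with zero-point energy above the separated molecules at ωB97M-V/def2-TZVP//B3LYP-D3(BJ)/def2-SVP in the gas phase. Then comes a barrier of 21.4 kcal/mol in enthalpy above the separated molecules at ωB97M-V/def2-TZVP//B3LYP-D3(BJ)/def2-SVP in the gas phase. Free energy brings a barrier of 34.3 kcal/mol in free energy (harmonic, 1 atm) above the separated molecules at ωB97M-V/def2-TZVP//B3LYP-D3(BJ)/def2-SVP in the gas phase. The treatment of low modes after Grimme gives each vibration an entropy between that of a harmonic oscillator and that of a free rotor, closer to the rotor the softer the vibration, while zero-point energy and enthalpy stay harmonic. That treatment brings a barrier of 35.7 kcal/mol in free energy (low modes after Grimme, 1 atm) above the separated molecules at ωB97M-V/def2-TZVP//B3LYP-D3(BJ)/def2-SVP in the gas phase. Moving to the other standard state yields a barrier of 32.4 kcal/mol in free energy (harmonic, 1 M) above the separated molecules at ωB97M-V/def2-TZVP//B3LYP-D3(BJ)/def2-SVP in the gas phase, and with the low modes so treated a barrier of 33.8 kcal/mol in free energy (low modes after Grimme, 1 M) above the separated molecules at ωB97M-V/def2-TZVP//B3LYP-D3(BJ)/def2-SVP in the gas phase.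

What do other levels make of the same geometries? Side by side, on the geometries optimised at B3LYP-D3(BJ)/def2-SVP, the saddle point's and those of the minima on both sides, the barrier in electronic energy above the separated molecules in the gas phase comes to 17.8 kcal/mol at B3LYP-D3(BJ)/def2-SVP, 16.5 kcal/mol at B3LYP-D3(BJ)/6-31G(d), 22.4 kcal/mol at M06-2X/def2-TZVP and 21.3 kcal/mol at ωB97M-V/def2-TZVP. Taken one at a time, in electronic energy in the gas phase, the change from B3LYP-D3(BJ)/def2-SVP to B3LYP-D3(BJ)/6-31G(d)//B3LYP-D3(BJ)/def2-SVP lowers the barrier, counted from the separated molecules, by 1.3 kcal/mol. Likewise, in electronic energy in the gas phase, the change from B3LYP-D3(BJ)/def2-SVP to M06-2X/def2-TZVP//B3LYP-D3(BJ)/def2-SVP raises the barrier, counted from the separated molecules, by 4.6 kcal/mol.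

The medium comes last: going from the gas phase to a conductor-like polarizable continuum model of toluene at B3LYP-D3(BJ)/def2-SVP, in electronic energy, raises the barrier, counted from the separated molecules, by 2.3 kcal/mol. In the same vein, going from the gas phase to the SMD (solvation model based on density) continuum model of toluene at B3LYP-D3(BJ)/def2-SVP, in electronic energy, raises the barrier, counted from the separated molecules, by 3.8 kcal/mol. The other solvent comes next: going from the gas phase to a conductor-like polarizable continuum model of acetonitrile at B3LYP-D3(BJ)/def2-SVP, in electronic energy, raises the barrier, counted from the separated molecules, by 4.1 kcal/mol. Likewise, going from the gas phase to the SMD (solvation model based on density) continuum model of acetonitrile at B3LYP-D3(BJ)/def2-SVP, in electronic energy, raises the barrier, counted from the separated molecules, by 5.1 kcal/mol.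

Where does the step lead? The path shows a -98.8 kcal/mol reaction energy in electronic energy between the minima at the two ends of the path at B3LYP-D3(BJ)/def2-SVP in the gas phase. The step has a -102.3 kcal/mol reaction energy in electronic energy between the minima at the two ends of the path at ωB97M-V/def2-TZVP//B3LYP-D3(BJ)/def2-SVP in the gas phase.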